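On the left of `Fc1ccc([NH2+:4][BH3-:1])cc1.C/[CH:5]=[N:6]/C>>Fc1ccc([NH:4][BH2:1])cc1.C[CH2:5][NH:6]C`, N4 carries a para-fluorophenyl ring, B1, H4 and one further hydrogen, and B1 carries H1 and two further hydrogens. As drawn, N4 bears a formal positive charge and B1 a formal negative charge, which is how this amine-borane adduct is written. The fluorine stands para to N4 on that ring and takes part in none of the bond changes. The second reactant, `C/[CH:5]=[N:6]/C`, is an imine: C5 carries a methyl group and one hydrogen, N6 carries a methyl group, and a double bond joins C5 to N6, with the two methyl groups drawn trans across it. The adduct thus holds one hydrogen on boron and one on nitrogen that can leave, and the imine offers two atoms that can take them up. Reading the two sides against each other, H1 leaves B1 for C5, H4 leaves N4 for N6, and C5-N6 drops to a single bond. On the right, `C[CH2:5][NH:6]C` is ethylmethylamine, in which C5 holds a methyl group and two hydrogens and N6 holds C5, a methyl group and H4. The other product, `[BH2:1][NH:4]c1ccc(F)cc1`, keeps N4 bonded to B1, with the para-fluorophenyl ring and one hydrogen on N4 and two hydrogens on B1. Neither product carries a formal charge as drawn. How high is the saddle point between these two pairs of molecules?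

No structure was relaxed in a solvent: each number there rests on single points at the gas-phase geometries and is set against the gas phase; energies are electronic, at B3LYP-D3(BJ)/def2-SVP, the barrier counted from the complex of the two partners; 0.5 kcal/mol or less counts as about the same. The calculation finds a barrier of 18.3 kcal/mol in the gas phase for this transfer of H1 and H4. With the conductor-like model, acetonitrile raises the barrier by 0.1 kcal/mol; toluene raises it by 0.2 kcal/mol: both count as about the same as in the gas phase. With SMD, acetonitrile lowers the barrier by 0.3 kcal/mol; toluene raises it by 0.2 kcal/mol: both count as about the same as in the gas phase. The conductor-like model and SMD lie within 0.5 kcal/mol of each other in the barrier, for each solvent. The charges are IAO charges. The named atoms are, as drawn, boron B1 and nitrogen N4 of the adduct, carbon C5 and nitrogen N6 of the imine, and the hydrogens H1 and H4; at them H1-C5 and H4-N6 form, H4-N4 and B1-H1 break, and C5-N6 drops to a single bond. The named atoms bear about as much charge, whatever its sign, at the transition state as at the reactant end of the path. In every 100 steps computed alike whose named atoms bear about as much charge, signs aside, at the transition state, acetonitrile in the conductor-like model lowers the barrier in 46, raises it in 18 and leaves it about the same in 36: this step belongs to the 36 with about the same barrier; in SMD acetonitrile leaves this step's barrier about the same.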